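Start with the groups that sit on the reacting atoms in this drawing: `[H]/[N:3]=[N:1]/[N:9](C)[CH:2]=O>>[H]/[N:3]=[N+:1](\[CH:2]=O)[N-:9]C`. The steps classed with this one are steps that start from one molecule, taken from two public data sets and computed anew; they share one pattern of bonds with it: a carbon-nitrogen bond forms and a carbon-nitrogen bond breaks. The class takes in which changing bonds share an atom and leaves out all else in a structure; in size the members go up to 9 non-hydrogen atoms.

What do you find in the reactant? You find a chain of three nitrogen atoms, N3, N1 and N9. N9 stands at one end and carries a methyl group and a formyl group. The formyl group is attached through its carbon, C2, which bears one hydrogen and a double-bonded oxygen. N1, the middle atom, carries no group of its own: a single bond joins it to N9 and a double bond joins it to N3. N3, at the other end, bears one hydrogen. As drawn, the reactant has no formal charges.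

Which two bonds does the drawing show being made and broken? Look at C2, the atom they share. N9-C2 breaks, and C2-N1 forms in the same step.

And what is new in the product? The formyl group stands on N1, which now bears C2 beside its two nitrogen neighbours and carries a formal positive charge. N9 now bears the methyl group and N1, and it carries a formal negative charge.

Both barriers count from the minimum at the reactant end of the path, at B3LYP-D3(BJ)/def2-SVP in the gas phase, with geometries and harmonic frequencies of that level; in this class one molecule passes through the saddle point. Vibrations keep half a quantum each even at absolute zero: the zero-point energy; its change on the way to the saddle point goes into the barrier. With zero-point energy the barrier of this step reads 53.8 kcal/mol, in electronic energy 55.6 kcal/mol: they differ by the correction, -1.8 kcal/mol. Among 49 steps of this class the correction runs from -3.1 kcal/mol to -1.4 kcal/mol in four cases of five, with -2.2 kcal/mol as its median; the step told here lies inside that range. An estimate for a further step of the class: its electronic barrier with 2.2 kcal/mol taken off, give or take 0.9 kcal/mol; at least four counted steps in five bear that out. For this step the median correction gives 53.4 kcal/mol, the computed barrier 53.8 kcal/mol: a gap of 0.4 kcal/mol, inside the margin.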